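At the reactant end of the path stands an open chain, `C/[C:5](O)=[C:7](N)/[CH:9]=[CH:2]\N`. Four carbon atoms carry the change: C5, which bears a methyl group and a hydroxyl group; C7, which bears an amino group; C9, which bears a hydrogen atom; and C2, which bears a hydrogen atom and the second amino group. As drawn, C5 is joined to C7 by a double bond, C7 to C9 by a single bond, and C9 to C2 by a double bond. C5 and C2 are the two ends of this chain and are not bonded to each other.

The product, `C[C@:5]1(O)[C@H:2](N)[CH:9]=[C:7]1N`, is a ring of four carbon atoms. One bond is new: C5-C2 forms. Within the chain, C5-C7 drops to a single bond, C7-C9 rises to a double bond, and C9-C2 drops to a single bond. In the product both C5 and C2 are stereocentres, and the amino group on C7 now sits on the one double bond of the ring. The whole change reads `C/[C:5](O)=[C:7](N)/[CH:9]=[CH:2]\N>>C[C@:5]1(O)[C@H:2](N)[CH:9]=[C:7]1N`, and at the transition state the reacting atoms form a ring of four atoms.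

The drawn structures leave several things open. How high is the barrier? Where in the stretch of bond changes does the transition state lie? How long is C5-C2, and what is its bond order, at given points between chain and ring? Does the path show one stage or several?

Two conventions are needed for the answers. For the energies, what follows is electronic energy at B3LYP-D3(BJ)/def2-SVP in the gas phase wherever nothing else is named, with each barrier counted from the minimum at the reactant end of the path. For the bonding, bond orders are Wiberg bond orders in the IAO basis and charges are IAO charges.

The quantity to look at on the reactant side of the path is the distance between the two chain ends. In the calculation, 27% into the stretch of the path in which the bonds change, the electronic energy at B3LYP-D3(BJ)/def2-SVP in the gas phase stands at 52.8 kcal/mol above the minimum at the reactant end of the path; C5-C2 is 2.42 Å long (bond order 0.27).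

The next matter is the position of the saddle point. According to the computed path, the transition state comes at 46% of the stretch of the path in which the bonds change, and judged by how far the bond changes have come, the transition state is central. For the ring-closing bond itself, C5-C2 is half changed at 48% of the stretch of the path in which the bonds change. On the number of stages, the path runs in one stage.

The height of the saddle point is given at two levels on the same geometry. The path's own level yields a barrier in electronic energy above the minimum at the reactant end of the path at B3LYP-D3(BJ)/def2-SVP in the gas phase that comes to 56.9 kcal/mol. The single-point treatment returns a barrier in electronic energy above the minimum at the reactant end of the path at ωB97M-V/def2-TZVP//B3LYP-D3(BJ)/def2-SVP in the gas phase that comes to 57.1 kcal/mol.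

What remains is the product side, where the thing to look at is again the C5-C2 contact and the energy that goes with it. Close to the end of the stretch, 95% into the stretch of the path in which the bonds change, the electronic energy at B3LYP-D3(BJ)/def2-SVP in the gas phase stands at 34.2 kcal/mol above the minimum at the reactant end of the path; C5-C2 is 1.81 Å long (bond order 0.85).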